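`CC(C)/[CH:9]=[S+:3]/[O-:1].Brc1ccc([C:8]#[CH:4])cc1`

The ring in which the bonds change has five atoms: C9, S3 and O1 from one molecule, C8 and C4 from the other. The whole change is written `CC(C)/[CH:9]=[S+:3]/[O-:1].Brc1ccc([C:8]#[CH:4])cc1>>CC(C)[C@@H:9]1[S:3][O:1][CH:4]=[C:8]1c1ccc(Br)cc1`. One reactant, `CC(C)/[CH:9]=[S+:3]/[O-:1]`, is a chain of three atoms. Its carbon C9 carries a hydrogen and an isopropyl group and is joined by a double bond to S3; S3 bears a formal positive charge and is bonded to O1, which bears a formal negative charge. The isopropyl group is drawn trans to O1 across the double bond at C9, and the hydrogen on C9 is drawn cis to O1. The other reactant, `Brc1ccc([C:8]#[CH:4])cc1`, is a terminal alkyne: C4 carries a hydrogen, and C8 carries a benzene ring with a bromine atom para to the triple bond.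

Two bonds form as drawn. C9-C8 forms, joining the carbon end of the three-atom chain to the aryl-bearing alkyne carbon, and O1-C4 forms, joining the oxygen end of the chain to the terminal alkyne carbon. In the same step C9-S3 drops to a single bond and C8-C4 drops to a double bond.

The product, `CC(C)[C@@H:9]1[S:3][O:1][CH:4]=[C:8]1c1ccc(Br)cc1`, holds a five-membered ring and carries no formal charges as drawn. Around that ring the sequence runs C9, S3, O1, C4, C8 and back to C9. The isopropyl group stays on C9, now a ring carbon and a drawn stereocentre, with its hydrogen beside it. The bromophenyl group stays on C8, and the alkyne's hydrogen stays on C4, now bonded to O1. S3 stands between C9 and O1 and carries no substituent.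

This reaction's class has a card, which rests on 49 reactions of our own computing; each is, as drawn, a 1,3-dipolar cycloaddition of a sulfine (a thiocarbonyl oxide) to an alkyne, and has a path that joins its two ends; all of them are computed here along the path that bonds the substituted carbon of the alkyne to the carbon end of the dipole, and vary in the group trans to the oxygen on the thiocarbonyl S-oxide's hydrogen-bearing carbon and in the group on the triple bond; the same holds of this reaction, which is not one of them. The level is ωB97M-V/def2-TZVP//B3LYP-D3(BJ)/def2-SVP in the gas phase, the energies are electronic, and a barrier counts from the separated molecules. From 14.8 kcal/mol to 23.4 kcal/mol run the middle eight tenths of the card's barriers; their median, 16.8 kcal/mol, is what the card estimates for this reaction. Tried on its own members, each left out in turn, the median of the others misses the calculated barrier by 2.6 kcal/mol on the mean; 53% of these estimates lie within two kcal/mol. For this reaction the calculation gives a barrier of 21.1 kcal/mol. Against the card's middle eight tenths this barrier lies inside the span. At 4.3 kcal/mol too low, the estimate's miss is larger than the card's mean error of 2.6 kcal/mol. At the saddle point, for C9-C8 the card's middle eight tenths run from 2.29 Å to 2.43 Å; the median of all, 2.35 Å, is the estimate; the calculated length, 2.39 Å, lies 0.04 Å from it; for O1-C4 the card's middle eight tenths run from 1.92 Å to 2.09 Å; the median of all, 2.02 Å, is the estimate; the calculated length, 1.95 Å, lies 0.07 Å from it. Which of the two forming bonds is the longer, the estimate has right: C9-C8. The saddle point is early, judged by how far the bond changes have come.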